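`C/[N+:6]([CH2-:7])=[CH:9]\[C:8](C)=[O:10].FC(F)(F)[C:4]#[CH:2]>>C[N:6]1[CH2:7][C:4](C(F)(F)F)=[CH:2][C@@H:9]1[C:8](C)=[O:10]`

`C/[N+:6]([CH2-:7])=[CH:9]\[C:8](C)=O.Br[C:4]#[CH:2]>>C[N:6]1[CH2:7][C:4](Br)=[CH:2][C@@H:9]1[C:8](C)=O`

One class holds both reactions shown: taken from left to right as drawn, either one is a 1,3-dipolar cycloaddition of an azomethine ylide to an alkyne.

One group is all that separates the two drawings: on C4 the trifluoromethyl member carries a trifluoromethyl group, the bromo member a bromine atom. The left-hand side of each reaction holds two molecules. One is the azomethine ylide, common to both members: N6 carries a methyl group and a positive charge, has a double bond to C9, and is bonded to the methylene end C7, which carries the negative charge; C9 bears an acetyl group. The other is a terminal alkyne, with a hydrogen on C2 and the changed group on C4. The right-hand side of each reaction is one neutral molecule, a five-membered ring with one nitrogen in it. Two bonds are new there, C9-C2 and C7-C4. No pair of bonded atoms is parted. What is gone is the triple bond C2-C4, a double bond on the right, and the double bond from N6 to C9, a single bond on the right, along with both formal charges. In both members the changed group stands directly on an atom whose bonds change: on the left on C4 as an alkyne carbon, on the right on C4 as a ring carbon that holds the new bond to C7 and the double bond to C2.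

A reaction energy is, for both members, the difference between the separate, relaxed molecules of the two sides, left-hand side subtracted from right-hand side; two reaction energies within 1.0 kcal/mol of each other are too close to call; otherwise the more negative one is named as the lower; the reaction energies compared are electronic ones, for the gas phase; the same structures, those optimised at B3LYP-D3(BJ)/def2-SVP, are used at both levels.

At B3LYP/def2-SVP the trifluoromethyl member shows a reaction energy of -71.6 kcal/mol, the bromo member one of -70.5 kcal/mol; the trifluoromethyl member's reaction energy is the lower of the two, by 1.1 kcal/mol.

The trifluoromethyl member's reaction energy at B3LYP-D3(BJ)/def2-SVP amounts to -78.5 kcal/mol, the bromo member's to -77.5 kcal/mol; with a difference of 1.0 kcal/mol no lower member is named.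

Subtracting the trifluoromethyl member's reaction energy from the bromo member's gives the energy of a formal exchange: the bromo member's reaction forwards, the trifluoromethyl member's backwards.

As the level changes, the trifluoromethyl member's reaction energy shifts by -6.9 kcal/mol, the bromo member's by -7.0 kcal/mol; the difference between the two changes by 0.1 kcal/mol, from +1.1 kcal/mol to +1.0 kcal/mol.

From 374 reactions of this class 545 pairs were formed and counted: signs aside, the median is 7.2 kcal/mol for a reaction energy's shift and 0.6 kcal/mol for a difference's change, and 1.1 kcal/mol bounds the change in eight pairs out of ten; 483 pairs can be ranked at B3LYP/def2-SVP, and at B3LYP-D3(BJ)/def2-SVP the ranking is unchanged in 462, reversed in none and lost, as too close, in 21; that count includes this pair.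

For one more pair from the class, take the difference as it stands at B3LYP/def2-SVP and use that value at B3LYP-D3(BJ)/def2-SVP: eight pairs out of ten stay within 1.1 kcal/mol; the lower member stays the lower in 462 of 483 pairs that can be ranked; one reaction energy alone shifts by 7.2 kcal/mol in the median, at least double the 0.6 kcal/mol of a difference; what is measured is the change of level, not the error of either level.

In this pair the difference changes by 0.1 kcal/mol, within the rule's 1.1 kcal/mol; at B3LYP/def2-SVP the lower reaction energy belongs to the trifluoromethyl member; at B3LYP-D3(BJ)/def2-SVP the call is too close.

How often such an estimate holds was counted on some computed cases of the class; for further cases it may hold less often.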